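In `C[N:7]([SiH3:9])[C:5](c1cccnc1)=[O:3]>>C/[N:7]=[C:5](\c1cccnc1)[O:3][SiH3:9]`, Si9-O3 has to be made and Si9-N7 has to be broken. The step drawn here, read from left to right, is a 1,3-shift of a silyl group from nitrogen to oxygen. The molecule on the left is an amide. Its C5 carries a double bond to O3, a single bond to N7 and a pyridine ring. That ring has six atoms, and one ring carbon stands between the ring nitrogen and the carbon joined to C5. N7 has three partners: C5, a methyl group and Si9, a silicon that also bears three hydrogens. O3 has C5 as its one partner. The molecule on the right is a silyl imidate, an isomer of the amide. Here N7-C5 rises to a double bond and C5-O3 drops to a single bond. O3 now has two partners, C5 and Si9, and N7 has two as well, C5 and its methyl group. The drawing puts that methyl group and the pyridine ring on the same side of the new double bond, with O3 across from the methyl group. Both molecules are drawn neutral, with no formal charge on any atom. The geometries come from B3LYP-D3(BJ)/def2-SVP and stay the same at both levels; a reaction energy is the difference between the reactant and the product, each at its lowest located minimum; electronic energies in the gas phase are used throughout. For this step the calculation gives a reaction energy of 4.7 kcal/mol at B3LYP-D3(BJ)/def2-SVP and of 3.1 kcal/mol at B3LYP-D3(BJ)/def2-TZVP: the reaction energy shifts by -1.6 kcal/mol. Among the 198 steps counted for this class, the shift has a median of -1.7 kcal/mol, eight of ten from -2.3 kcal/mol to -1.5 kcal/mol; this step, one of those counted, lies inside that span. For a further step of this class, the estimate of the reaction energy at B3LYP-D3(BJ)/def2-TZVP is the value at B3LYP-D3(BJ)/def2-SVP less 1.7 kcal/mol, give or take 0.6 kcal/mol, as far as that span reaches from the median; the margin is on the shift between the two levels alone, not on how accurate either level is. Applied to this step, the rule turns 4.7 kcal/mol into 3.0 kcal/mol (less 1.7 kcal/mol), against 3.1 kcal/mol at B3LYP-D3(BJ)/def2-TZVP, a gap of 0.1 kcal/mol, inside the margin.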